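The ring in which the bonds change, in the reaction `COC(=O)[N-:2]/[N+:7](C)=[N:9]/C.C/[CH:6]=[CH:1]\C>>COC(=O)[N:2]1[N:7](C)[N:9](C)[C@H:6](C)[C@@H:1]1C`, holds five atoms at the saddle point: N2, N7 and N9 from one molecule, C6 and C1 from the other, in an exo transition state. The three nitrogens belong to `C/[N:9]=[N+:7](\C)[N-:2]C(=O)OC`, an open chain with N7 in the middle and N2 and N9 at its ends. N2 bears the methoxycarbonyl group and a formal negative charge. N7 bears a methyl group and a formal positive charge, and it is drawn with a double bond to N9. N9 bears the second methyl group of the chain. The two carbons belong to the cis alkene `C/[CH:6]=[CH:1]\C`, in which C6 and C1 are joined by the double bond and each carries one methyl group and one hydrogen. The two ends of the alkene are alike as drawn, and the labels pair them with the ends of the chain: C6 stands opposite N9, and C1 stands opposite N2.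

From these structures the bond changes can be read. Two bonds form, N9-C6 and N2-C1, and they belong to the same step. They join the two ends of the chain to the two ends of the alkene, so a ring closes. N9-N7 drops to a single bond, and C6-C1 drops to a single bond. The methoxycarbonyl group and the methyl groups stay outside the ring, and none of their own bonds changes.

The product `COC(=O)[N:2]1[C@@H:1](C)[C@@H:6](C)[N:9](C)[N:7]1C` carries no formal charge. Its ring as drawn has five members, three neighbouring nitrogens and two neighbouring carbons. N2 is bonded to N7, to C1 and to the carbonyl carbon of the ester group; N7 is bonded to N2, to N9 and to a methyl group; N9 is bonded to N7, to C6 and to a methyl group. C6 and C1 are both stereocentres as drawn.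

How high is the barrier to this ring closure?

Each number in a solvent rests on single points at the gas-phase geometries, in electronic energy at B3LYP-D3(BJ)/def2-SVP, and is set against the gas phase; the barrier is counted from the complex of the two partners; up to 0.5 kcal/mol counts as about the same. The calculation gives the addition a barrier of 13.8 kcal/mol in the gas phase. In the conductor-like model acetonitrile raises the barrier by 2.6 kcal/mol and toluene raises it by 1.4 kcal/mol. In SMD acetonitrile raises the barrier by 2.5 kcal/mol and toluene raises it by 0.9 kcal/mol. For each solvent the two continuum models, the conductor-like one and SMD, give barriers within 0.5 kcal/mol of each other. The charges are IAO charges. The labelled atoms are the chain nitrogens N2, N7 and N9 and the alkene carbons C6 and C1: at them N9-C6 and N2-C1 form, N9-N7 drops to a single bond, and C6-C1 drops to a single bond. Signs aside, the labelled atoms bear 0.28 e less charge at the transition state than at the reactant end of the path. In every 100 steps computed alike whose labelled atoms bear over 0.10 e less charge, signs aside, at the transition state, acetonitrile in the conductor-like model lowers the barrier in 30, raises it in 35 and leaves it about the same in 35: this step belongs to the 35 with the higher barrier; in SMD acetonitrile raises this step's barrier.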